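`CC[N:8]=[N+:5]=[N-:9].c1coc([C:2]#[CH:1])n1>>CC[n:8]1[n:5][n:9][c:2](-c2ncco2)[cH:1]1`

`COC[N:8]=[N+:5]=[N-:9].c1coc([C:2]#[CH:1])n1>>COC[n:8]1[n:5][n:9][c:2](-c2ncco2)[cH:1]1`

One class holds both reactions shown: taken from left to right as drawn, either one is a 1,3-dipolar cycloaddition of an azide to an alkyne.

Both reactions use the same alkyne: a terminal alkyne whose C2 carries an oxazole ring and whose C1 carries a hydrogen. On the left-hand side of each reaction stand two separate molecules, that alkyne and an organic azide with the chain N8, N5, N9. On the right-hand side stands one molecule, a five-membered ring of N8, N5, N9, C2 and C1, with the oxazole ring on C2. For both members the right-hand side has two bonds that the left-hand side lacks: N8-C1 forms and N9-C2 forms. Nothing breaks outright. C1-C2 is a triple bond on the left-hand side and a ring bond on the right-hand side; N8-N5 and N5-N9 are double bonds on the left-hand side and ring bonds on the right-hand side. The formal charges drawn on N5 and N9 are gone. One group is changed: the ethyl member has an ethyl group on N8, the methoxymethyl member a methoxymethyl group on N8, with its oxygen one carbon away from N8. On both sides of each reaction that group sits on N8, an atom whose bonds change.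

Which member has the lower, that is the more negative, reaction energy is said only for differences above 1.0 kcal/mol; reactants and products keep the structures optimised at B3LYP-D3(BJ)/def2-SVP, at whichever level their energy is computed; one definition serves both members: right-hand side less left-hand side, taken between the separate, relaxed molecules of the two sides; what is compared throughout is the electronic reaction energy in the gas phase.

The ethyl member's reaction energy at B3LYP-D3(BJ)/def2-SVP amounts to -78.4 kcal/mol, the methoxymethyl member's to -77.5 kcal/mol; neither is named as the lower, since 0.9 kcal/mol is too close to call.

At ωB97M-V/def2-TZVP, -79.4 kcal/mol is computed as the reaction energy of the ethyl member, -78.1 kcal/mol as that of the methoxymethyl member, so that the ethyl member lies 1.3 kcal/mol lower.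

The methoxymethyl member's reaction energy less the ethyl member's equals the energy of an exchange on paper, in which the methoxymethyl member's reaction runs forwards and the ethyl member's backwards.

On going from B3LYP-D3(BJ)/def2-SVP to ωB97M-V/def2-TZVP the reaction energy of the ethyl member shifts by -1.0 kcal/mol, the one of the methoxymethyl member by -0.6 kcal/mol; that takes the difference from +0.9 kcal/mol to +1.3 kcal/mol: a change of 0.4 kcal/mol.

For 420 counted pairs from 327 reactions of the class, a pair's difference changes by a median of 0.4 kcal/mol, against 0.6 kcal/mol for a reaction energy alone, both as sizes; in eight pairs out of ten the change is 0.8 kcal/mol or less; 264 pairs can be ranked at B3LYP-D3(BJ)/def2-SVP, and at ωB97M-V/def2-TZVP the ranking is unchanged in 237, reversed in none and lost, as too close, in 27; the pairs counted for the class include this pair.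

If a further pair from the class is to be judged, the difference at ωB97M-V/def2-TZVP can be put equal to the one at B3LYP-D3(BJ)/def2-SVP, a rule that is off by 0.8 kcal/mol or less eight times out of ten; in 237 of the 264 ranked pairs the lower member stays the same; one reaction energy alone shifts by 0.6 kcal/mol in the median, more than the 0.4 kcal/mol of a difference but short of double; the accuracy of either level is not what these counts test.

For this pair the rule is off by 0.4 kcal/mol, a miss within the 0.8 kcal/mol that covers eight pairs in ten; no ranking can be given at B3LYP-D3(BJ)/def2-SVP; at ωB97M-V/def2-TZVP the ethyl member is the lower.

How often such an estimate holds was counted on some computed cases of the class; for further cases it may hold less often.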